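`FC(F)[C:3]#[N+:5][S-:9].CO[C:6]1=[CH:8]CCCC1=O>>CO[C@@:6]12C(=O)CCC[C@@H:8]1[C:3](C(F)F)=[N:5][S:9]2`

`[CH:3]#[N+:5][S-:9].CO[C:6]1=[CH:8]CCCC1=O>>CO[C@@:6]12C(=O)CCC[C@@H:8]1[CH:3]=[N:5][S:9]2`

The pair shown is made of two reactions of a single class: from left to right as drawn, a 1,3-dipolar cycloaddition of a nitrile sulfide to an alkene each time.

The single change between the two reactions stands on C3: the difluoromethyl member carries a difluoromethyl group there, the hydrogen member a hydrogen atom. On the left-hand side of each reaction stand two separate molecules. One is the nitrile sulfide, a chain of C3, N5 and S9 with a triple bond C3-N5, a formal positive charge on N5 and a formal negative charge on S9. The other, shared by both members, is a six-membered ring with a ketone group, in which C6 bears a methoxy group and is double-bonded to C8, a ring carbon with one hydrogen. On the right-hand side stands a single molecule with two fused rings: the six-membered ring of the left-hand side and a new five-membered ring holding one sulfur and one nitrogen atom. Two bonds form in each reaction, C3-C8 and S9-C6. C8-C6 drops to a single bond, C3-N5 stands as a double bond on the right-hand side, and the formal charges on N5 and S9 are gone. The group that is changed sits directly on C3, an atom whose bonds change, on both sides: on the left at the carbon end of the chain, on the right on the ring carbon that links C8 and N5.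

The four reaction energies are electronic energies, computed for the gas phase; for both members the reaction energy is taken between the separate, relaxed molecules of the two sides, right-hand side less left-hand side; a difference of 1.0 kcal/mol or less is too close to call; above that, the lower reaction energy is the more negative or less positive one; at neither level is a structure relaxed again: reactants and products stand as optimised at B3LYP-D3(BJ)/def2-SVP.

The difluoromethyl member's reaction energy at M06-2X/def2-TZVP amounts to -48.7 kcal/mol, the hydrogen member's to -42.4 kcal/mol: a difference of 6.3 kcal/mol, and the difluoromethyl member lies lower.

The reaction energies at ωB97M-V/def2-TZVP are -55.3 kcal/mol (the difluoromethyl member) and -48.2 kcal/mol (the hydrogen member), so that the difluoromethyl member lies 7.1 kcal/mol lower.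

The difference, the hydrogen member's reaction energy less the difluoromethyl member's, is what a formal exchange would cost or give: the hydrogen member's reaction forwards together with the difluoromethyl member's backwards.

From M06-2X/def2-TZVP to ωB97M-V/def2-TZVP, -6.6 kcal/mol is the shift of the difluoromethyl member's reaction energy and -5.8 kcal/mol that of the hydrogen member's; the difference was +6.3 kcal/mol and becomes +7.1 kcal/mol: a change of 0.8 kcal/mol.

For this class the count runs over 1,131 pairs, which draw on 621 reactions: a reaction energy shifts by 6.0 kcal/mol in the median, a difference by 0.4 kcal/mol (sizes only); eight in ten differences change by 0.8 kcal/mol at most; a lower member is named at M06-2X/def2-TZVP in 890 pairs; at ωB97M-V/def2-TZVP that member stays lower in 823, gives way in none, and the call is too close in 67; this pair was itself counted.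

If the pair is a new one of this class, the difference at ωB97M-V/def2-TZVP can be put equal to the one at M06-2X/def2-TZVP, a rule that is off by 0.8 kcal/mol or less eight times out of ten; the lower member stays the lower in 823 of 890 pairs that can be ranked; the 0.4 kcal/mol of a difference compares with 6.0 kcal/mol for a reaction energy on its own: at least double; whether either level is right in itself, these counts do not say.

For this pair the rule is off by 0.8 kcal/mol, a miss within the 0.8 kcal/mol that covers eight pairs in ten; at M06-2X/def2-TZVP as at ωB97M-V/def2-TZVP, the lower reaction energy belongs to the difluoromethyl member.

How often such an estimate holds was counted on some computed cases of the class; for further cases it may hold less often.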